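`C/[N:7]=[N+:2](\C)[N-:4]C.Cl[C:9]#[CH:5]>>C[N:7]1[N:2](C)[N:4](C)[C:9](Cl)=[CH:5]1`

`C/[N:7]=[N+:2](\C)[N-:4]C(=O)C(F)(F)F.Cl[C:9]#[CH:5]>>C[N:7]1[N:2](C)[N:4](C(=O)C(F)(F)F)[C:9](Cl)=[CH:5]1`

As drawn, from left to right, either reaction is a 1,3-dipolar cycloaddition of an azimine to an alkyne.

The single change between the two structures is the group on N4: the methyl member has a methyl group there, and the trifluoroacetyl member has a trifluoroacetyl group, joined to N4 through its carbonyl carbon. The changed group sits directly on a reacting atom: N4 is one end of a new bond. Everything else is common to both members. The azimine is a chain of three nitrogens, N7, N2 and N4. N7 carries a methyl group and is joined to N2 by a double bond; N2 carries a methyl group and the formal positive charge; N4 carries the formal negative charge and is joined to N2 by a single bond. The other molecule is chloroacetylene, with the triple bond C5-C9: C9 bears the chlorine, C5 the hydrogen. Two bonds form, N7-C5 and N4-C9, joining the ends of the nitrogen chain to the two alkyne carbons. N7-N2 drops to a single bond, and C5-C9 goes from triple to double. No bond breaks. Each product is a neutral five-membered ring of N7, N2, N4, C9 and C5, with C5-C9 as its one ring double bond. The ring nitrogens keep their substituents, and the chlorine stays on C9.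

Every barrier below is an electronic energy in the gas phase; the zero of both barriers is the separated molecules; one set of geometries, from B3LYP-D3(BJ)/def2-SVP, serves both levels; two barriers that lie 1.0 kcal/mol or less apart count as too close to call.

For the methyl member the barrier at B3LYP-D3(BJ)/def2-SVP is 20.3 kcal/mol, for the trifluoroacetyl member it is 8.3 kcal/mol; the trifluoroacetyl member's is the lower by 12.0 kcal/mol.

At B3LYP-D3(BJ)/def2-TZVP the calculation gives 23.0 kcal/mol for the methyl member and 13.4 kcal/mol for the trifluoroacetyl member: the two lie 9.6 kcal/mol apart, and the trifluoroacetyl member has the lower barrier.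

The barriers move by +2.7 kcal/mol for the methyl member and by +5.1 kcal/mol for the trifluoroacetyl member between B3LYP-D3(BJ)/def2-SVP and B3LYP-D3(BJ)/def2-TZVP; the trifluoroacetyl member's barrier less the methyl member's makes a gap of -12.0 kcal/mol before the change and of -9.6 kcal/mol after, a move of 2.4 kcal/mol.

Across 532 counted pairs of 359 reactions in this class, a gap moves by 0.6 kcal/mol in the median where a barrier moves by 5.1 kcal/mol (sizes alone), and by 1.4 kcal/mol or less in eight pairs of ten; among the 355 pairs with a called gap at B3LYP-D3(BJ)/def2-SVP the order is the same at B3LYP-D3(BJ)/def2-TZVP for 311, the other way round for none and too close to call for 44; this pair is among those counted.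

When a further pair of the class is taken up, the gap at B3LYP-D3(BJ)/def2-SVP stands for the gap at B3LYP-D3(BJ)/def2-TZVP, give or take 1.4 kcal/mol in eight cases of ten; a single barrier is another matter: its median move, 5.1 kcal/mol, is at least twice the gap's, 0.6 kcal/mol; how true either level is lies outside these numbers.

This pair's gap moves by 2.4 kcal/mol, beyond the allowance of 1.4 kcal/mol; the pair's order holds: the trifluoroacetyl member has the lower barrier at B3LYP-D3(BJ)/def2-SVP and at B3LYP-D3(BJ)/def2-TZVP.

How often such an estimate holds was counted on some computed cases of the class; for further cases it may hold less often.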